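The forecaster thought at once of an alkyl shift. I start where it started, with `[H]/[O+:5]=[C-:7]/[C:9](=C/C)[CH2:3]C` in front of me. C7 carries no hydrogen and is drawn with a negative formal charge. Its neighbour O5 is drawn with a positive one and bears a hydrogen. On its other side C7 is joined to C9. C9 holds the double bond to the propenyl end and the ethyl group, whose methylene carbon is C3. The product is `CC=[C:9]=[C:7]([OH:5])[CH2:3]C`. There C3 hangs on C7. I write the changes down. C3-C9 breaks. C3-C7 forms. C7 and C9 are neighbours, so C3 moves over by one position. C3, C7 and C9 make a three-membered ring on the way across, with O5 outside it.

Now the forecaster's argument. The forecaster reasoned that the oxygen lone pair would feed the empty orbital on C7. It reasoned that this donation should stabilise the starting material and should weaken the pull on the migrating carbon. The barrier was therefore expected to stand above that of a carbene lacking the hydroxy group. The forecaster also judged that the product should be stable enough for the step to pay, so that the transition state would not need to come late. It expected the saturated carbon C3 to migrate willingly, with its bonding pair bridging C7 and C9. The forecaster pictured C3 roughly symmetrically above the two carbons. It guessed that the breaking bond would be the shorter of the two and the forming bond the longer. The forecaster concluded that breaking and making should be of like extent and that the transition state would be central.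

I go to the geometry. I take the forming bond and look at the optimised saddle point, which has C3-C7 measuring 1.90 Å at the transition state. For this bond, the forecast of 2.05 Å for C3-C7 is 0.15 Å longer than the calculated value and counts as a hit. At the end of its journey the calculation has C3-C7 measuring 1.51 Å at the product end of the path.

Next the breaking bond. It starts as C3-C9 measuring 1.51 Å at the reactant end of the path. The saddle point has C3-C9 measuring 1.94 Å at the transition state. The forecast of 1.88 Å for C3-C9 is 0.06 Å shorter than the calculated value and counts as a hit. Set side by side, C3-C9 at the transition state, 1.94 Å, is longer than C3-C7, 1.90 Å.

Lengths are one measure. I want bond orders too, and I fix their meaning: bond orders are Wiberg bond orders in the IAO basis and charges are IAO charges, at B3LYP-D3(BJ)/def2-SVP. The computed structure has C3-C7 with a bond order of 0.48 at the transition state and C3-C9 with a bond order of 0.46. The two remaining bonds come next, with C7-O5 with a bond order of 1.11 and C7-C9 with a bond order of 1.52. How far along is each of the migrating bonds? C3-C7 has covered 48% of the way to its product bond order. C3-C9 has covered 54% of the way to its product bond order. I also note that on average the two forming and breaking bonds stand at 51% of their change in bond order. As for the shape of the path, the path runs in one stage. On where the saddle point lies along the way: the blind forecast that the transition state would be central holds: the transition state is central.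

Only the energies remain. One convention before any of them: energies are given in electronic energy at ωB97M-V/def2-TZVP//B3LYP-D3(BJ)/def2-SVP in the gas phase, unless something else is named, and a barrier is counted from the minimum at the reactant end of the path. I take the balance of the step, and the calculation finds a reaction energy in electronic energy between the minima at the two ends of the path at ωB97M-V/def2-TZVP//B3LYP-D3(BJ)/def2-SVP in the gas phase that comes to -21.5 kcal/mol. Then the climb itself, for which the computed path has a barrier in electronic energy above the minimum at the reactant end of the path at ωB97M-V/def2-TZVP//B3LYP-D3(BJ)/def2-SVP in the gas phase that comes to 46.3 kcal/mol. I set the two barrier values against each other, and the blind forecast of 21.0 kcal/mol for the barrier in electronic energy above the minimum at the reactant end of the path at ωB97M-V/def2-TZVP//B3LYP-D3(BJ)/def2-SVP in the gas phase lies 25.3 kcal/mol under the calculated value.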